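`F/[CH:5]=[CH:9]/[CH:6]=[CH2:1].O=C1CC[CH:3]=[C:7]1Br`

Start with what the drawings show, and trust nothing else yet. The diene `[CH2:1]=[CH:6]/[CH:9]=[CH:5]/F` carries a fluorine on C5, at one end of its four-carbon chain, and C1 at the other end is a methylene. Its partner is a five-membered ring ketone with a carbon-carbon double bond, C3-C7, and C7 stands next to the carbonyl carbon. In the bromo member, `O=C1CC[CH:3]=[C:7]1Br`, C7 bears a bromine; in the methyl member, `C[C:7]1=[CH:3]CCC1=O`, it bears a methyl group. The varied group sits directly on an atom that gains a bond. C1-C3 and C5-C7 form, C3-C7, C1-C6 and C5-C9 drop to single bonds, C6-C9 rises to a double bond, and the reacting atoms make a ring of six atoms on an endo path.

What might that one group do to the barrier, before any number is in hand? From the structures one would expect a methyl group on C7 to push electron density into the alkene and blunt the activation by the carbonyl. It would also stand in the way at the very carbon that must form the new C5-C7 bond. A bromine on C7 should do the opposite, withdrawing electron density inductively and lowering the energy of the acceptor orbital. The forecaster thought that its long bond to C7 would keep it away from the forming bond, and that its polarizability would let it accommodate the incoming diene more softly. The forecaster concluded that the bromo member would have the lower barrier. The forecaster guessed a definite gap between the two barriers. It reasoned that the electronic difference would be the main source of that gap.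

Energies are given in electronic energy at ωB97M-V/def2-TZVP//B3LYP-D3(BJ)/def2-SVP in the gas phase, unless something else is named, and a barrier is counted from the separated molecules. On the order of the two barriers, the blind forecast that the bromo member would have the lower barrier holds: the barrier in electronic energy above the separated molecules at ωB97M-V/def2-TZVP//B3LYP-D3(BJ)/def2-SVP in the gas phase for the methyl member, 21.6 kcal/mol, is higher than that for the bromo member, 19.4 kcal/mol. The blind forecast of 3.0 kcal/mol for the gap by which the bromo member would lie below the other, both barriers taken in electronic energy above the separated molecules at ωB97M-V/def2-TZVP//B3LYP-D3(BJ)/def2-SVP in the gas phase, came out 0.8 kcal/mol too large, which counts as a hit. Set side by side, the barrier in electronic energy above the separated molecules at ωB97M-V/def2-TZVP//B3LYP-D3(BJ)/def2-SVP in the gas phase of the bromo member lies 2.2 kcal/mol below that of the methyl member.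

A barrier is one figure, and a sceptic wants to see the saddle point behind it. How far have the bonds come there? Bond orders are Wiberg bond orders in the IAO basis, at B3LYP-D3(BJ)/def2-SVP. The bond to ask about now is C5-C7, at the atom that carries the group; then comes C1-C3. The two members are about the same in the mean share of their change in bond order that the two forming bonds have made, the share of its change in bond order that C1-C3 has made and the share of its change in bond order that C5-C7 has made, all at the transition state.

Which forming bond has come further in each member? At the transition state of the bromo member, C1-C3 is further along than C5-C7, and C1-C3 is further along than C5-C7 at the transition state of the methyl member. Where on the path does the saddle point sit? The transition state is early in both members.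

How evenly do the two forming bonds change? The synchronicity at the transition state of the bromo member, 0.56, is smaller than that at the transition state of the methyl member, 0.68.

Where does the step end? The reaction energy in electronic energy between the separate, relaxed molecules of the two sides at ωB97M-V/def2-TZVP//B3LYP-D3(BJ)/def2-SVP in the gas phase for the methyl member, -40.4 kcal/mol, is higher than that for the bromo member, -43.0 kcal/mol.

One check remains, on the barriers themselves: the barrier in electronic energy above the separated molecules at B3LYP-D3(BJ)/def2-SVP in the gas phase for the methyl member, 14.4 kcal/mol, is higher than that for the bromo member, 11.7 kcal/mol.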